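`C[CH:2]=[N+:7]=[N-:8].[CH2:4]=[S:5]`

Two bonds have to form here, C2-S5 and N8-C4, and the drawing is `C[CH:2]=[N+:7]=[N-:8].[CH2:4]=[S:5]>>C[C@@H:2]1[N:7]=[N:8][CH2:4][S:5]1`. No bond breaks outright. C2-N7 drops to a single bond. S5-C4 drops to a single bond. N7-N8 is drawn double on both sides, so I leave that bond to the calculation.

As drawn, from left to right, this step is a 1,3-dipolar cycloaddition of a diazo compound to a thiocarbonyl group.

Partner A is `C[CH:2]=[N+:7]=[N-:8]`, which bears C2, N7 and N8, and partner B is `[CH2:4]=[S:5]`, which bears C4 and S5.

I look at the reacting atoms next. C2 carries a methyl group and one hydrogen. C4 carries two hydrogens and nothing else. N7 is joined to C2 and N8. S5 is joined only to C4. The product is a ring of five atoms, running C2, N7, N8, C4, S5 and back to C2. C2 has to reach S5 at one end, and N8 has to reach C4 at the other.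

Three questions now. Do the two new bonds grow in step, or does one run ahead? Which partner gives electrons to the other? How high is the climb, and where does the step end?

I start at the saddle point, which has a single imaginary frequency of 262i cm-1. The reacting atoms there form a ring of five atoms. The optimised structure has C2-S5 at 2.52 Å and N8-C4 at 2.30 Å at the transition state. Against that, the ring in the product has C2-S5 at 1.85 Å at the product end of the path and N8-C4 at 1.47 Å.

How far has each bond come? I need a measure for that. The bond orders are of Wiberg's kind, in the IAO basis and the charges are IAO charges, at B3LYP-D3(BJ)/def2-SVP. The bond order of C2-S5 at the transition state, 0.29, and that of N8-C4, 0.29, are about the same. I want the share of the full change as well: C2-S5 stands at 24% of its change in bond order at the transition state, and N8-C4 stands at 22% of its change in bond order. C2-S5 and N8-C4 are about equally far along at the transition state. Along the whole route, along the path C2-S5 and N8-C4 change together, and the path runs in one stage.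

Where does this point lie between the two ends? The transition state is early. What about the bonds already present? The calculation has a bond order of 1.35 for C2-N7 at the transition state, a bond order of 1.66 for S5-C4 and a bond order of 2.29 for N7-N8.

Now the electrons. I check the frontier orbitals of both pairings, and the gap from the HOMO of partner B to the LUMO of partner A at B3LYP-D3(BJ)/def2-SVP, 5.0 eV, is larger than the gap from the HOMO of partner A to the LUMO of partner B at B3LYP-D3(BJ)/def2-SVP, 3.2 eV. I turn to the charges on the two fragments. Partner A has given up 0.20 e of charge at the transition state, and partner B has taken up 0.20 e of charge at the transition state.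

That leaves the height. Energies are given in free energy (harmonic, 1 atm) at ωB97M-V/def2-TZVP//B3LYP-D3(BJ)/def2-SVP in the gas phase, unless something else is named, and a barrier is counted from the separated molecules. The saddle point stands at a barrier of 10.5 kcal/mol in free energy (harmonic, 1 atm) above the separated molecules at ωB97M-V/def2-TZVP//B3LYP-D3(BJ)/def2-SVP in the gas phase. Where does the step end? The closed ring comes out with a reaction energy of -27.0 kcal/mol in free energy (harmonic, 1 atm) between the separate, relaxed molecules of the two sides at ωB97M-V/def2-TZVP//B3LYP-D3(BJ)/def2-SVP in the gas phase.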